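`CC(C)C[C:8]#[N+:5][N-:6][C:9](C1CC1)=[O:7]`

One bond has to be made, C8-O7, and none has to be broken. The step is drawn as `CC(C)C[C:8]#[N+:5][N-:6][C:9](C1CC1)=[O:7]>>CC(C)C[c:8]1[n:5][n:6][c:9](C2CC2)[o:7]1`. The step drawn here, read from left to right, is a ring closure of an N-acyl nitrile imine to a 1,3,4-oxadiazole.

The left-hand structure holds an open chain of five reacting atoms: O7, C9, N6, N5 and C8, in that sequence. C8 stands at one end of the chain, carries the isobutyl group and is joined to N5 by a bond drawn triple. N5 bears the formal positive charge and N6 the formal negative charge, and a single bond joins the two. C9 carries the cyclopropyl ring; it is joined to N6 by a single bond and to O7 by a double bond. O7 stands at the other end of the chain, so a ring closes when it meets C8. In the product, C9-O7 drops to a single bond, C8-N5 drops to a double bond and N6-C9 rises to a double bond. C8-N5 remains a bond between two atoms of the ring, and the isobutyl group and the cyclopropyl ring stay on C8 and C9. The ring of the product has five atoms, two carbons, two nitrogens and one oxygen, and the structure carries no formal charges.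

Open now are the course of the energy and the course of C8-O7 along the path. For what comes next, the level is B3LYP-D3(BJ)/def2-SVP in the gas phase, the energies are given in electronic energy and a barrier is counted from the minimum at the reactant end of the path, unless something else is named. Where a bond is tracked, bond orders are Wiberg bond orders in the IAO basis.

The atoms to look at are C8 and O7. 2% of the way along the stretch of the path in which the bonds change, the electronic energy at B3LYP-D3(BJ)/def2-SVP in the gas phase lies 6.4 kcal/mol above the minimum at the reactant end of the path; C8-O7 measures 2.58 Å (bond order 0.10).

Where does the transition state lie? The transition state is reached at 28% of the stretch of the path in which the bonds change.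

How high is that transition state? The calculation puts it at a barrier of 7.6 kcal/mol above the minimum at the reactant end of the path, in electronic energy at B3LYP-D3(BJ)/def2-SVP in the gas phase. Beside it stands a barrier of 5.5 kcal/mol above the minimum at the reactant end of the path, in electronic energy at ωB97M-V/def2-TZVP//B3LYP-D3(BJ)/def2-SVP in the gas phase.

How far has the bond change come at that point? Judged by how far the bond change has come at the transition state, 16% (under 40% early, over 60% late), the transition state is early; the per cent of the stretch says where it lies on the way, which is another measure. The path runs in one stage.

Where on the path does the change in C8-O7 reach its midpoint? C8-O7 is half changed at 62% of the stretch of the path in which the bonds change.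

C8-O7 is the bond to read once more. 97% of the way along the stretch of the path in which the bonds change, the electronic energy at B3LYP-D3(BJ)/def2-SVP in the gas phase lies 19.7 kcal/mol below the minimum at the reactant end of the path; C8-O7 measures 1.48 Å (bond order 0.98). From the point at 97% of that stretch the energy has 8.9 kcal/mol yet to fall to the minimum at the product end of the path. The calculation finds a -28.6 kcal/mol reaction energy between the minima at the two ends of the path, in electronic energy at B3LYP-D3(BJ)/def2-SVP in the gas phase. This step's reaction energy is better taken from ωB97M-V/def2-TZVP, which on the same geometries gives -37.6 kcal/mol.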